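`C[C:6](Cl)=[C:4]=O.CCC(C)=[C:5]=[O:3]`

Two bonds to make, C6-C5 and C4-O3, and two double bonds to reduce, C6-C4 and C5-O3, in `C[C:6](Cl)=[C:4]=O.CCC(C)=[C:5]=[O:3]>>CC/C(C)=[C:5]1\[C@:6](C)(Cl)[C:4](=O)[O:3]1`. As drawn, from left to right, this step is a [2+2] cycloaddition of two ketenes to a 4-alkylidene beta-lactone (the diketene type).

Take the two molecules in turn. The left-hand ketene has C6 as its substituted end: C6 carries a methyl group and a chlorine atom and is double-bonded to C4, and C4 is double-bonded to an unlabelled oxygen. The right-hand ketene has C5 as its central carbon. C5 is double-bonded to O3 on one side and, on the other, to an unlabelled carbon that carries a methyl group and an ethyl group.

Now the changes, one bond at a time. C6-C5 forms, joining the substituted end of the left-hand ketene to the central carbon of the right-hand one. C4-O3 forms, joining the central carbon of the left-hand ketene to the oxygen of the right-hand one. C6-C4 drops to a single bond. C5-O3 drops to a single bond. Every atom of both ketenes ends up in the one product.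

The product holds a four-membered ring, running C5, C6, C4, O3 and back to C5. C4 keeps its double bond to the unlabelled oxygen and is now the carbonyl carbon of the ring, bonded to C6 and O3. O3 is the ring oxygen, with single bonds to C4 and C5. C5 keeps its double bond to the carbon bearing methyl and ethyl, and that double bond stands outside the ring. C6 now has four different neighbours: methyl, chlorine, C5 and C4. The product is drawn with one configuration at C6 and one arrangement about the double bond at C5.

For the record of what sits where: none of C6, C4, C5 and O3 bears a hydrogen on either side of the arrow. The methyl group and the chlorine stand directly on C6. The methyl and ethyl groups stand one atom away from C5, on the carbon bonded to it.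

At B3LYP-D3(BJ)/def2-SVP in the gas phase: electronic energies, counted from the complex of the two partners; a bond's progress is the share made of its change in Wiberg bond order between the path's two ends. 24.5 kcal/mol is the barrier, -32.1 kcal/mol the reaction energy. The saddle point in numbers: C6-C5 1.99 Å (bond order 0.41) and C4-O3 2.21 Å (bond order 0.17). On the mean the two forming bonds have come 29% of their way at the saddle point; the 251 steps of its class computed alike show a median of 33%, eight of ten between 26% and 44%: this step lies inside that span. Halved at the median of their reaction energies, -30.8 kcal/mol, these steps show a median of 28% at the saddle points of the more downhill half and of 39% in the other half: in this class the bonds have come less far at the saddle points of the more downhill steps; this step is of the more downhill half. Its class beside two others computed alike, in the order of their median reaction energies; each gives that median and the median of how far the bonds have come at the saddle points: 120 steps of the kind an epoxidation of an alkene by a peracid (the Prilezhaev reaction): -52.6 kcal/mol, 28%; this step's own class, 251 steps: -30.8 kcal/mol, 33%; 128 steps of the kind a loss of dihydrogen from a five-membered ring (a 1,4-elimination across the ring): +10.1 kcal/mol, 47%. Over the steps of this step's class the bond in C6-C5's place is the further along at the saddle point in 97 of every 100, the one in C4-O3's place in 0; in 3 the two are level or no call can be made; in this step C6-C5 is the further along.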